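`C[C:5](C)=[CH:9]OC(F)(F)F.C1CC1[C:2](=[O:10])[O:4][OH:8]`

Looking at the drawing, the alkene carries two methyl groups on C5, while C9 has one hydrogen and an oxygen that bears a trifluoromethyl group. The peracid has a cyclopropyl ring on C2, and C2 also holds the doubly bonded O10 and the peroxide link O4-O8, with H8 on O8. The step as drawn is `C[C:5](C)=[CH:9]OC(F)(F)F.C1CC1[C:2](=[O:10])[O:4][OH:8]>>C[C:5]1(C)[C@H:9](OC(F)(F)F)[O:8]1.C1CC1[C:2]([OH:10])=[O:4]`. As drawn, from left to right, this step is an epoxidation of an alkene by a peracid (the Prilezhaev reaction).

O8 goes onto both alkene carbons, so C5-O8 and C9-O8 form and O8-O4 breaks. H8 moves from O8 to O10, so O8-H8 breaks and H8-O10 forms. C5-C9 drops to a single bond, O4-C2 rises to a double bond and C2-O10 drops to a single bond.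

The forecaster reasoned that the two methyl groups would raise the alkene's filled pi orbital and speed attack by the peracid. It reasoned that the trifluoromethyl group would drain the lone pairs of the oxygen on C9 and largely cancel their donation. The forecaster judged that the cyclopropyl group would do little to the peroxide oxygen. It expected a barrier somewhat below that of a plain monosubstituted alkene. The forecaster reasoned that a weak peroxide bond and a carbon-carbon pi bond would be traded for two strong carbon-oxygen bonds. It expected the new ring to take back some of that gain and the step to run downhill overall.

Now for the energies: barriers are counted from the separated molecules; unless something else is named they are given in electronic energy, in the gas phase, at ωB97M-V/def2-TZVP//B3LYP-D3(BJ)/def2-SVP. The step has to clear a barrier in electronic energy above the separated molecules at ωB97M-V/def2-TZVP//B3LYP-D3(BJ)/def2-SVP in the gas phase that comes to 22.6 kcal/mol. The blind forecast of 12.0 kcal/mol for the barrier in electronic energy above the separated molecules at ωB97M-V/def2-TZVP//B3LYP-D3(BJ)/def2-SVP in the gas phase lies 10.6 kcal/mol under the calculated value.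

Adding the zero-point term brings a barrier in electronic energy with zero-point energy above the separated molecules at ωB97M-V/def2-TZVP//B3LYP-D3(BJ)/def2-SVP in the gas phase that comes to 22.2 kcal/mol. Enthalpy comes next, with a barrier in enthalpy above the separated molecules at ωB97M-V/def2-TZVP//B3LYP-D3(BJ)/def2-SVP in the gas phase that comes to 22.3 kcal/mol. The free energy of activation is the free energy of the saddle point minus that of the separated starting molecules. With the low modes treated separately, the figure is a barrier in free energy (low modes after Grimme, 1 atm) above the separated molecules at ωB97M-V/def2-TZVP//B3LYP-D3(BJ)/def2-SVP in the gas phase that comes to 35.5 kcal/mol. Changing the standard state gives a barrier in free energy (low modes after Grimme, 1 M) above the separated molecules at ωB97M-V/def2-TZVP//B3LYP-D3(BJ)/def2-SVP in the gas phase that comes to 33.6 kcal/mol.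

The choice of method is the next question. Keeping the structures of the saddle point and of the minima on both sides as B3LYP-D3(BJ)/def2-SVP gave them, the barrier in electronic energy above the separated molecules in the gas phase is 10.1 kcal/mol at B3LYP-D3(BJ)/def2-SVP, 13.3 kcal/mol at B3LYP-D3(BJ)/def2-TZVP, 24.6 kcal/mol at M06-2X/6-311+G(d,p), 23.8 kcal/mol at M06-2X/6-31G(d) and 22.6 kcal/mol at ωB97M-V/def2-TZVP.

Solvent comes last. For one continuum treatment, going from the gas phase to a conductor-like polarizable continuum model of acetonitrile at B3LYP-D3(BJ)/def2-SVP, in electronic energy, lowers the barrier, counted from the separated molecules, by 2.2 kcal/mol.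

That leaves where the step leads. The path ends with a reaction energy in electronic energy between the minima at the two ends of the path at ωB97M-V/def2-TZVP//B3LYP-D3(BJ)/def2-SVP in the gas phase that comes to -57.7 kcal/mol. The blind forecast of -55.0 kcal/mol for the reaction energy in electronic energy between the separate, relaxed molecules of the two sides at ωB97M-V/def2-TZVP//B3LYP-D3(BJ)/def2-SVP in the gas phase lies 0.1 kcal/mol over the calculated value and counts as a hit.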